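`c1ccc([C:8]([O:4][CH2:2][CH:7]=[CH2:5])=[S:3])cc1>>c1ccc([C:8](=[O:4])[S:3][CH2:5][CH:7]=[CH2:2])cc1`

`CC(C)(C)[C:8]([O:4][CH2:2][CH:7]=[CH2:5])=[S:3]>>CC(C)(C)[C:8](=[O:4])[S:3][CH2:5][CH:7]=[CH2:2]`

As drawn, from left to right, either reaction is a [3,3] rearrangement of an O-allylic thiono compound to the S-allylic thiolo compound, drawn as one step.

Swap one group on C8 and you go from one reaction to the other: the phenyl member carries a phenyl ring there, the tert-butyl member a tert-butyl group. Everything else in the two starting materials is the same. Each molecule is built around C8, which has a double bond to S3 and a single bond to O4. O4 carries the allyl chain: C2, then C7, then the terminal alkene carbon C5, with the chain's double bond between C7 and C5.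

In both members, S3-C5 forms and O4-C2 breaks. S3, C8, O4, C2, C7 and C5 make up the ring of six reacting atoms. Around that ring, C8-O4 rises to a double bond, S3-C8 drops to a single bond, C2-C7 rises to a double bond and C7-C5 drops to a single bond.

The changed group is bonded to C8, which keeps its three neighbours. C8 stands next to S3, which gains a bond, and next to O4, which loses one. Each product is a thioester: S3 carries the allyl chain through C5, and C2 is the new terminal alkene carbon.

The level B3LYP-D3(BJ)/def2-SVP and the gas phase hold for every barrier here; the zero of both barriers is the reactant at its lowest located minimum; at 1.0 kcal/mol or less a gap counts as too close to call; the geometries come from B3LYP-D3(BJ)/def2-SVP for both kinds of energy, the harmonic frequencies from the same level; 298.15 K and 1 atm, ideal gas, are the conditions of the free energies.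

In electronic energy, the phenyl member has a barrier of 27.9 kcal/mol and the tert-butyl member one of 27.6 kcal/mol; the gap, 0.3 kcal/mol, is too close to call.

The phenyl member comes to a barrier of 27.4 kcal/mol in free energy, the tert-butyl member to one of 26.3 kcal/mol; the gap is 1.1 kcal/mol, and the lower barrier is the tert-butyl member's.

Between electronic energy and free energy the two barriers move by -0.5 kcal/mol (the phenyl member) and -1.3 kcal/mol (the tert-butyl member); the gap between the two, counted as the tert-butyl member's barrier less the phenyl member's, changes from -0.3 kcal/mol to -1.1 kcal/mol, by 0.8 kcal/mol.

Across 143 counted pairs of 121 reactions in this class, the median size of a barrier's move is 0.8 kcal/mol, that of a gap's move 0.5 kcal/mol; 1.1 kcal/mol or less holds for eight of ten gaps; where the gap is called in electronic energy, in 79 pairs, the order holds in free energy in 61, turns in none and is too close to call in 18; the count holds this pair too.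

For a further pair of this class, the gap in electronic energy stands for the gap in free energy, give or take 1.1 kcal/mol in eight cases of ten; a barrier by itself moves by 0.8 kcal/mol in the median, more than a gap (0.5 kcal/mol) but less than twice as far; what is counted is how the change of the kind of energy carries through a pair, not the error of the harmonic treatment.

Here the gap moves by 0.8 kcal/mol and so lies within the 1.1 kcal/mol that eight of ten keep; in electronic energy the two are too close to call; in free energy the tert-butyl member has the lower barrier.

How often such an estimate holds was counted on some computed cases of the class; for further cases it may hold less often.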